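A: Start with the bonds. In `OC[c:5]1[cH:3]cc[c:9]([O:6][CH2:8][CH:1]=[CH2:2])[cH:4]1`, C4-C2 forms and O6-C8 breaks. The allyl group leaves the ether oxygen and arrives, turned end for end, on the ring carbon C4 that stands between C9 and C5.

B: And the bonds around them?

A: C9-O6 rises to a double bond, and so does C8-C1. C1-C2 drops to a single bond. The product is `OC[C:5]1=[CH:3]C=C[C:9](=[O:6])[C@@H:4]1[CH2:2][CH:1]=[CH2:8]`, a ketone whose C4 now carries four single bonds.

B: What does the saddle point look like?

A: Six of the labelled atoms, C4, C2, C1, C8, O6 and C9, make a ring at the saddle point, and its shape is a boat. C5 and C3 lie outside that ring, and a bond that changes lies out there too.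

B: Where do the structures come from?

A: The saddle point and the minima on both sides were optimised at B3LYP-D3(BJ)/def2-SVP. Every other level is a single point on those structures. As a convention, unless something else is named, an energy here is an electronic energy at B3LYP-D3(BJ)/def2-SVP in the gas phase, and a barrier is counted from the reactant at its lowest located minimum.

B: Then my questions. How far does the barrier differ once the level is changed? And in which direction for each level?

A: Take the shifts in turn, starting with the same basis set. Set against B3LYP-D3(BJ)/def2-SVP, B3LYP/def2-SVP//B3LYP-D3(BJ)/def2-SVP raises the barrier, counted from the reactant at its lowest located minimum, by 3.4 kcal/mol, both in electronic energy in the gas phase.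

B: Next the other small basis set.

A: Set against B3LYP-D3(BJ)/def2-SVP, B3LYP/6-31G(d)//B3LYP-D3(BJ)/def2-SVP raises the barrier, counted from the reactant at its lowest located minimum, by 2.0 kcal/mol, both in electronic energy in the gas phase (this shift includes the effect of dropping the dispersion correction).

B: And that basis set with the correction kept?

A: Set against B3LYP-D3(BJ)/def2-SVP, B3LYP-D3(BJ)/6-31G(d)//B3LYP-D3(BJ)/def2-SVP lowers the barrier, counted from the reactant at its lowest located minimum, by 1.4 kcal/mol, both in electronic energy in the gas phase.

B: One level is left.

A: Set against B3LYP-D3(BJ)/def2-SVP, ωB97X-D/6-311+G(d,p)//B3LYP-D3(BJ)/def2-SVP raises the barrier, counted from the reactant at its lowest located minimum, by 5.1 kcal/mol, both in electronic energy in the gas phase.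

B: Now the barriers themselves. How high is each?

A: The geometry's own level yields a barrier in electronic energy above the reactant at its lowest located minimum at B3LYP-D3(BJ)/def2-SVP in the gas phase that comes to 37.5 kcal/mol. The single point that comes next has a barrier in electronic energy above the reactant at its lowest located minimum at B3LYP/def2-SVP//B3LYP-D3(BJ)/def2-SVP in the gas phase that comes to 40.9 kcal/mol.

B: Go on in the same order.

A: Next stands a barrier in electronic energy above the reactant at its lowest located minimum at B3LYP/6-31G(d)//B3LYP-D3(BJ)/def2-SVP in the gas phase that comes to 39.5 kcal/mol. After it comes a barrier in electronic energy above the reactant at its lowest located minimum at B3LYP-D3(BJ)/6-31G(d)//B3LYP-D3(BJ)/def2-SVP in the gas phase that comes to 36.0 kcal/mol.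

B: And at the remaining level?

A: There the calculation finds a barrier in electronic energy above the reactant at its lowest located minimum at ωB97X-D/6-311+G(d,p)//B3LYP-D3(BJ)/def2-SVP in the gas phase that comes to 42.5 kcal/mol.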